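`C=[C:8](C)[NH:2][CH:7]=[O:5]`

Let us put up what both reactions share. In each, a formamide nitrogen N2 carries a vinyl-type carbon C8, and N2 is bonded to the formyl carbon C7, which is double-bonded to O5. In the product C8 sits on O5. N2-C8 breaks, C8-O5 forms, N2-C7 rises to a double bond and C7-O5 drops to a single bond. The reacting atoms C8, N2, C7 and O5 form a ring of four atoms at the transition state.

Here is the methyl member, `C=[C:8](C)[NH:2][CH:7]=[O:5]>>[H]/[N:2]=[CH:7]/[O:5][C:8](=C)C`, and here the hydrogen member, `C=[CH:8][NH:2][CH:7]=[O:5]>>[H]/[N:2]=[CH:7]/[O:5][CH:8]=C`. The one change is the group on C8. C8 is the atom that gives up its bond to nitrogen and takes up a bond to oxygen. What does that group do to the height of the barrier? What does it do to the charge on C8 at the saddle point, and to how evenly the bonds change?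

We need energies now, and our convention is this: the level is B3LYP-D3/TZVP in the gas phase and the energies are given in electronic energy, unless something else is named; a barrier is counted from the reactant as the data set optimised it on its own. The energies are the RGD1 data set's own, at B3LYP-D3/TZVP; the set assigned each saddle point to its reaction with a trained classifier and reports no path followed from any of them at a DFT level; bond orders and charges are ours, at B3LYP-D3(BJ)/def2-SVP on the data set's geometries. For the barrier, the calculation finds that going from the hydrogen member to the methyl member lowers the barrier in electronic energy at B3LYP-D3/TZVP in the gas phase (above the reactant as the data set optimised it on its own) by 2.6 kcal/mol, from 67.9 kcal/mol to 65.3 kcal/mol.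

Now we set the two saddle points side by side. A word on the quantities: the charges are IAO charges and the bond orders are of Wiberg's kind, in the IAO basis, at B3LYP-D3(BJ)/def2-SVP on the data set's geometries. The group stands on C8. We ask about that atom's charge, and computed, the charge on C8 at the transition state of the hydrogen member, 0.09 e, is more negative than that at the transition state of the methyl member, 0.24 e. The atom that receives C8 is O5, and there the charge on O5 at the transition state of the methyl member, -0.43 e, is more negative than that at the transition state of the hydrogen member, -0.40 e. The atom that gives C8 up is N2, where we find a charge of -0.44 e on N2 at the transition state of the methyl member and a charge of -0.42 e on N2 at the transition state of the hydrogen member.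

How far have N2-C8 and C8-O5 changed in each picture? As a mean over the two bonds, the mean share of their change in bond order that the two forming and breaking bonds have made at the transition state of the hydrogen member, 53%, and that at the transition state of the methyl member, 52%, are about the same. On position, the transition state is central in both members. How evenly do the four changing bonds share the work? In the bond orders, the synchronicity at the transition state of the methyl member, 0.86, is smaller than that at the transition state of the hydrogen member, 0.94.

What remains is the product side, and there the reaction energy in electronic energy at B3LYP-D3/TZVP in the gas phase (between the molecules of the two sides, each as the data set optimised it on its own) for the hydrogen member, 23.3 kcal/mol, is higher than that for the methyl member, 21.1 kcal/mol.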